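`F[C@@H:2]([CH2:1][CH:4]=[CH2:9])[CH:3]=[CH2:8]`

Six carbons make up the ring in which everything happens here: C1, C2, C3, C8, C9 and C4. In the starting diene `F[C@@H:2]([CH2:1][CH:4]=[CH2:9])[CH:3]=[CH2:8]` five of the six links of that ring are already there. C2 carries the fluorine and is tied to the methylene C1 on one side and to the vinyl carbon C3 on the other. C3 is doubly bonded to the terminal C8, and C1 is attached to C4, which is doubly bonded to the terminal C9. The one missing link lies between the two alkene ends.

The product `F/[CH:2]=[CH:3]\[CH2:8][CH2:9][CH:4]=[CH2:1]` tells what must happen. C9-C8 forms as a new single bond, and C1-C2 breaks. Around the ring the double bonds move over by one place: C2-C3 rises to a double bond and C4-C1 rises to a double bond, whereas C3-C8 drops to a single bond and C9-C4 drops to a single bond. The fluorine ends up on a double-bond carbon, at the end of the chain. The calculation finds the six reacting atoms of the transition state in a chair.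

That leaves the questions a chemist wants answered. How high is the climb? Where along the way does the top lie? How do the new bond and the breaking bond stand at the top? Does anything rest in between, or is it one pass from diene to diene?

Two conventions are needed for the walk along the path. On energies, unless something else is named, an energy here is an electronic energy at B3LYP-D3(BJ)/def2-SVP in the gas phase, and a barrier is counted from the minimum at the reactant end of the path. On bonds, bond orders are Wiberg bond orders in the IAO basis.

The place to look is the top, with the eye on the gap between the alkene ends and on the bond next to the fluorine-bearing carbon. The calculation gives that 52% into the stretch of the path in which the bonds change, the electronic energy at B3LYP-D3(BJ)/def2-SVP in the gas phase stands at 33.5 kcal/mol above the minimum at the reactant end of the path; C9-C8 is 2.07 Å long (bond order 0.48), C1-C2 is 2.05 Å long (0.47). As for the location of the top, the transition state comes at 52% of the stretch of the path in which the bonds change, and judged by how far the bond changes have come, the transition state is central. For the two sigma bonds taken one by one, C9-C8 is half changed at 52% of the stretch of the path in which the bonds change, and C1-C2 is half changed at 51% of that stretch. On the question of a resting place, the calculation finds that the path has a single stage.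

The height of the climb comes next. The calculation gives a barrier of 33.5 kcal/mol in electronic energy above the minimum at the reactant end of the path at B3LYP-D3(BJ)/def2-SVP in the gas phase. On the same geometries, the second method gives a barrier of 38.9 kcal/mol in electronic energy above the minimum at the reactant end of the path at ωB97M-V/def2-TZVP//B3LYP-D3(BJ)/def2-SVP in the gas phase.

What remains is the product end of the stretch, where the same two distances are worth reading again, now with the chain joined through C8 and C9 and with C1 set free from C2. According to the calculation, 98% into the stretch of the path in which the bonds change, the electronic energy at B3LYP-D3(BJ)/def2-SVP in the gas phase stands at 12.2 kcal/mol above the minimum at the reactant end of the path; C9-C8 is 1.60 Å long (bond order 0.93), C1-C2 is 2.52 Å long (0.06).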